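On seeing `[OH:3]C(C)(C)Cc1nnn(CC/N=C2/[C@@]3(CC[C@H](C2)C3(C)C)C)c1.c1c[n+:2]([C:7](=O)C)ccc1N(C)C.CC(C([O-:6])=O)C>>n1(nnc(CC(C)(C)[O:3][C:7](C)=O)c1)CC/N=C1/[C@@]2(C)C(C)(C)[C@H](CC2)C1.CC(C([OH:6])=O)C.CN(c1cc[n:2]cc1)C`, the forecaster thought of a strongly activated acyl donor facing a tertiary alcohol, with the isobutyrate as a general base. The step is an acyl transfer from an acyl pyridinium ion to an alcohol, with a carboxylate taking the proton. In the substrate, O3 is a hydroxyl oxygen on a tertiary carbon that bears two methyl groups and a methylene link to a triazole ring. C7 is the carbonyl carbon of the acetyl group on the ring nitrogen N2 of the acetyl dimethylaminopyridinium, and O6 is an oxygen of the isobutyrate. Between the reactants and the products, O3-C7 forms, H3-O6 forms, C7-N2 breaks and O3-H3 breaks. The forecaster had the drawings, the changing bonds, the method and what was asked, but no number.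

In the gas phase the reactants should lie as a tightly bound ion pair. The forecaster expected that arrangement to raise the barrier. It reasoned that the charges would have to reorganise before any gain was realised. The forecaster judged C7-N2 long and weak even with the dimethylamino group stabilising the cation. It expected the two methyl groups and the triazolylmethyl arm at the carbinol carbon to hinder approach to C7. From these opposing effects the forecaster inferred its value for the barrier. It pictured a single transition state in which C7-N2 would be clearly stretched. The forecaster expected C7 to pyramidalise as O3 bonds. It argued that the carboxylate in the gas phase would be a strong base. It reasoned that bonding of O3 to C7 would make the hydroxyl group much more acidic. The forecaster thought H3 should be in flight and substantially transferred toward O6.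

A neural network potential named OrbMol v2 produced both energies and geometries. The potential was trained to match ωB97M-V with def2-TZVPD. A small network trained on like steps at the potential's target DFT level corrected each electronic energy. The zero is the path's first minimum, in gas-phase electronic energy; at the reactant end the molecules lie together as a single complex. For the step as drawn the calculation yields an energy change of -16.8 kcal/mol between the path's two minima, with the products together as one complex. The same step carries a 13.1 kcal/mol barrier; the blind guess of 14.0 kcal/mol for the barrier ended up 0.9 kcal/mol too high. The Wiberg bond orders stem from GFN2-xTB. For the ester bond, the calculation places O3-C7 at 1.88 Å at the transition state and O3-C7 at 1.36 Å at the end of the path. On the isobutyrate's side, the optimised structures have H3-O6 at 1.11 Å in the transition state and H3-O6 at 0.98 Å in the path's last minimum. The forming bonds carry an O3-C7 bond order of 0.40 in the transition state and an H3-O6 bond order of 0.56. The breaking bonds carry a C7-N2 bond order of 0.81 and an O3-H3 bond order of 0.26. The bond to the pyridine nitrogen appears as C7-N2 at 1.46 Å at the start of the path and C7-N2 at 1.54 Å in the transition structure. The forecast of 1.90 Å for C7-N2 ended up 0.36 Å too long. The hydroxyl bond appears as O3-H3 at 0.99 Å at the path's reactant end and O3-H3 at 1.34 Å at the saddle point. The guess of 1.20 Å for O3-H3 was 0.14 Å too short. Only one starting arrangement and conformer of the partners was followed. Electronic energies include no zero-point energy, and a hydrogen moves in this step. At the end of this path the pyridine has left the carbon; a shallow tetrahedral adduct on the way is not ruled out at the reference level.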